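How do I read this step, `C[C@@H:5]1[CH:7]=[C:6](C(F)F)[CH2:1][C:4](=O)[O:3]1>>C/[CH:5]=[CH:7]/[C:6](C(F)F)=[CH2:1].O=[C:4]=[O:3]`, and what barrier do I allow for it?

Start with the bonds. C1-C4 and C5-O3 have to break, C1-C6, C5-C7 and O3-C4 each rise to a double bond, and C6-C7 drops to a single bond.

As drawn, from left to right, this step is a retro-hetero-Diels-Alder loss of carbon dioxide from a 3,6-dihydro-2-pyranone to a diene.

Now look at the reactant. It is a six-membered ring of five carbons and one oxygen, and going round it you meet O3, C4, C1, C6, C7 and C5. C4 is the carbonyl carbon of the cyclic ester: it bears the carbonyl oxygen and is joined to the ring oxygen O3 and to the methylene carbon C1. C1 carries two hydrogens and links C4 to C6. C6 bears the difluoromethyl group and is doubly bonded to C7, which carries one hydrogen. C5 is the stereocentre: it bears a methyl group and a hydrogen, and it closes the ring through O3.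

The two bonds that break are both ring bonds, and they flank O3-C4, so the ring gives up O3 and C4 as one small molecule. No bond forms between atoms that were apart in the reactant.

New in the open-chain product are the double bonds C1-C6 and C5-C7. C1 is now a methylene end, C6 keeps the difluoromethyl group, and C5 has lost its stereocentre and holds its methyl group trans to C6 across C5-C7. The other product is carbon dioxide, in which C4 bears O3 and the carbonyl oxygen, each by a double bond.

Electronic energies in the gas phase, barriers from the reactant at its lowest located minimum; both levels on geometries from B3LYP-D3(BJ)/def2-SVP.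

37.2 kcal/mol at B3LYP-D3(BJ)/def2-SVP, 34.7 kcal/mol at B3LYP-D3(BJ)/def2-TZVP: this step's barrier moves by -2.5 kcal/mol between the two.

Of its class 476 steps are computed alike: for them that move has a median of -2.9 kcal/mol, and eight of ten lie between -3.5 kcal/mol and -2.3 kcal/mol: this step lies inside that span.

What to allow for on a next step of this class computed alike: 0.6 kcal/mol around the barrier at B3LYP-D3(BJ)/def2-SVP with the class's median added, as in eight of ten or more of these steps.

Held against this step: the sum, 34.3 kcal/mol, lies 0.4 kcal/mol from the barrier at B3LYP-D3(BJ)/def2-TZVP, 34.7 kcal/mol: inside the allowance.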